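Which bonds change in the step `[H]/[N:1]=[CH:5]\C.C/[CH:3]=[CH:9]\N>>C[CH:5]1[NH:1][CH:9](N)[CH:3]1C`, and what correction and margin belong to the barrier of a step of its class? The bonds change in a ring of four reacting atoms at the saddle point: N1, C5, C3 and C9. This step is classed by the bonds that change in it: a carbon-carbon bond forms, a carbon-nitrogen bond forms, a carbon-carbon double bond becomes a single bond and a carbon-nitrogen double bond becomes a single bond; the other members are steps that start from two molecules, taken from a public data set and computed anew, that share this pattern. The sorting looks at the changing bonds and at which of them share an atom, at nothing beyond in the molecules; the members hold up to 10 non-hydrogen atoms. One molecule is the imine `[H]/[N:1]=[CH:5]\C`. Its C5-N1 double bond joins a nitrogen that carries one hydrogen to a carbon that carries one hydrogen and one methyl group, and the hydrogen on N1 and the methyl group on C5 are drawn cis. The other molecule is the enamine `C/[CH:3]=[CH:9]\N`. Its double bond is C9-C3: C3 carries one hydrogen and one methyl group, C9 carries one hydrogen and an amino group, and these methyl and amino groups are drawn cis. C5-C3 forms between the two carbons that bear methyl groups. N1-C9 forms between the imine nitrogen and the carbon that bears the amino group. C9-C3 drops to a single bond, and C5-N1 drops to a single bond. New in the product `C[CH:5]1[NH:1][CH:9](N)[CH:3]1C` is an azetidine ring, in which N1 now bears one hydrogen, C5 and C3 one methyl group each, and C9 the amino group. In this class two molecules meet at the saddle point; its barriers here are measured from the separated molecules, at B3LYP-D3(BJ)/def2-SVP, on that level's own geometries and harmonic frequencies, each gas ideal at 1 atm, 298.15 K. To reach a free energy of activation the electronic barrier is corrected for zero-point energy, for thermal enthalpy and, through minus the temperature times its change, for entropy. This step's barrier goes from 49.1 kcal/mol in electronic energy to 62.4 kcal/mol in free energy: by +13.3 kcal/mol. The entropy term alone comes to +13.3 kcal/mol: at the saddle point two molecules move as one unit, and free motion has turned into vibration. Among 82 steps of this class the correction runs from +12.1 kcal/mol to +14.4 kcal/mol in four cases of five, with +13.4 kcal/mol as its median; the step told here lies inside that range. A margin of 1.3 kcal/mol around the electronic barrier plus 13.4 kcal/mol took in at least four in five of these steps: keep it for a further step. Checked on this step itself: 62.5 kcal/mol from the rule, 62.4 kcal/mol from the calculation, a distance of 0.1 kcal/mol, inside the margin.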